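Start with the groups that you can read off the ring in this reaction: `CC(C)c1cccc(-[n:6]2[n:5][n:8][c:2](C)[n:7]2)c1>>CC(C)c1cccc([N-:6][N+:7]#[C:2]C)c1.[N:8]#[N:5]`. The step drawn here, read from left to right, is a loss of dinitrogen from a 2,5-disubstituted tetrazole to a nitrile imine.

What sits on the reacting atoms? The tetrazole is a five-membered ring of four nitrogens and one carbon. Walk around it and you meet N6, N5, N8, C2, N7, and then N6 again. N6 carries a benzene ring, and that benzene ring has an isopropyl group meta to the carbon bonded to N6. C2 carries a methyl group. N5, N8 and N7 carry no substituent. You can see, then, that the two groups stand on ring atoms that are both bonded to N7, which lies between them.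

Which bonds change? Two bonds break: C2-N8 and N6-N5. Now look at what those two cuts do to the ring. N5 and N8 are bonded to each other, so they come away as a pair, and the ring is open. That pair is the dinitrogen on the product side, with N5-N8 drawn as a triple bond.

And what stays behind? You are left with an open chain of three atoms, N6, N7 and C2, with the benzene ring at one end and the methyl group at the other. C2-N7 is drawn as a triple bond in this chain. N7 now bears a formal positive charge, and N6 bears a formal negative charge.

The geometries come from B3LYP-D3(BJ)/def2-SVP; the barriers, electronic energies in the gas phase, count from the minimum at the reactant end of the path. This step's barrier is 45.9 kcal/mol at M06-2X/def2-TZVP and 47.1 kcal/mol at ωB97M-V/def2-TZVP: it moves by +1.2 kcal/mol. Its class, 55 steps computed alike, has a median of +1.3 kcal/mol for that change, with eight of ten from +1.0 kcal/mol to +1.5 kcal/mol: this step lies inside that span. Add the class's median to a barrier at M06-2X/def2-TZVP: in eight of ten or more of these steps the sum lay within 0.3 kcal/mol of the barrier at ωB97M-V/def2-TZVP; on a next step of the class allow for as much. For this step the sum is 47.2 kcal/mol and the barrier at ωB97M-V/def2-TZVP 47.1 kcal/mol: 0.1 kcal/mol apart, within the allowance; without the median added the miss is 1.2 kcal/mol; this step is one of the 55 steps counted.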